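In the reactant `C[NH:3][C:7](O)(O)[C:5](O)=[CH2:6]` the methylamino nitrogen N3 is bonded to C7, a saturated carbon that also carries two hydroxyl groups. C7 is joined to C5, which bears a third hydroxyl group and is doubly bonded to the terminal methylene carbon C6. In the product `C[NH:3][CH2:6][C:5](O)=[C:7](O)O` the same nitrogen sits on C6, now a saturated methylene group, and the double bond lies between C5 and C7. Read off the drawings, the bond N3-C6 forms and the bond C7-N3 breaks. The bond C5-C6 drops to a single bond, and C7-C5 rises to a double bond. The nitrogen has to be in reach of both ends of the three-carbon unit, so the reacting atoms N3, C7, C5 and C6 form a ring of four atoms at the transition state.

What would one expect from these structures alone? The forecaster reasoned that the two hydroxyl groups on C7 would support positive charge on that carbon through their lone pairs. It reasoned that the nitrogen would keep its lone pair on leaving and would then attack C6. The leaving bond was therefore expected to be largely gone before the new bond was made. The forecaster thought that both changes would still belong to one continuous motion, so that the path would run in one stage through a single transition state. The forecaster judged that the product should lie somewhat below the reactant, so that the transition state would not come late; its guess was a central one. The forecaster argued that the four-membered arrangement, the partial separation of charge and the loss of the enol conjugation should make the barrier that of an uncatalysed shift of this kind.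

Following the path needs two conventions. For the energies, barriers are counted from the minimum at the reactant end of the path; unless something else is named they are given in electronic energy, in the gas phase, at B3LYP-D3(BJ)/def2-SVP. For the bonds, by bond order is meant the Wiberg bond order in the IAO basis.

The place to look near the reactant end is the gap between the nitrogen and the methylene carbon, set beside the bond that still ties the nitrogen to its original carbon: 24% into the stretch of the path in which the bonds change, the electronic energy at B3LYP-D3(BJ)/def2-SVP in the gas phase stands at 67.8 kcal/mol above the minimum at the reactant end of the path; N3-C6 is 2.08 Å long (bond order 0.24), C7-N3 is 1.55 Å long (0.88). The top of the path is reached next, and the calculation finds a 77.3 kcal/mol barrier in electronic energy above the minimum at the reactant end of the path at B3LYP-D3(BJ)/def2-SVP in the gas phase. A single-point energy on the same geometries yields a 75.1 kcal/mol barrier in electronic energy above the minimum at the reactant end of the path at ωB97M-V/def2-TZVP//B3LYP-D3(BJ)/def2-SVP in the gas phase. On the height, the blind forecast of 40.0 kcal/mol for the barrier in electronic energy above the minimum at the reactant end of the path at B3LYP-D3(BJ)/def2-SVP in the gas phase came out 37.3 kcal/mol too low. Where does this summit lie among the bond changes? The blind forecast that the transition state would be central holds: judged by how far the bond changes have come, the transition state is central.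

Beyond the summit the same two distances are worth reading again at the product end of the stretch, where the nitrogen has changed partners: 99% into the stretch of the path in which the bonds change, the electronic energy at B3LYP-D3(BJ)/def2-SVP in the gas phase stands at 55.7 kcal/mol above the minimum at the reactant end of the path; N3-C6 is 1.49 Å long (bond order 0.98), C7-N3 is 2.19 Å long (0.10). Do the two bonds to nitrogen change in one motion? Concerning the sequence, the blind forecast that C7-N3 would change before N3-C6 along the path does not hold: along the path C7-N3 lags behind N3-C6. As for the form of the path as a whole, the forecast that the path would run in one stage does not hold: the path runs in two stages through a single transition state, with no minimum between them.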